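`c1csc([C:1]#[N+:5][O-:3])c1.C[C:7]#[CH:6]`

The ring in which the bonds change has five atoms, C1, N5, O3, C7 and C6, and the step is drawn as `c1csc([C:1]#[N+:5][O-:3])c1.C[C:7]#[CH:6]>>C[c:7]1[o:3][n:5][c:1](-c2cccs2)[cH:6]1`. The step drawn here, read from left to right, is a 1,3-dipolar cycloaddition of a nitrile oxide to an alkyne. Partner A is `[O-:3][N+:5]#[C:1]c1cccs1`, which bears C1, O3 and N5, and partner B is `[CH:6]#[C:7]C`, which bears C6 and C7. Two bonds form, C1-C6 and O3-C7, so the two ends of partner A meet the two carbon atoms of partner B. C1 carries the thiophene ring, C7 carries the methyl group, and C6 carries a hydrogen atom. The pairs N5-O3, C1-N5 and C6-C7 stay linked on both sides of the drawing.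

Does the path pass through an intermediate on its way to the ring? The path has a single stage. How long are the two forming bonds at the transition state, and how far has each come? The optimised saddle point shows 2.20 Å for C1-C6 and 2.39 Å for O3-C7 at the transition state. The ring closes with C1-C6 measuring 1.43 Å at the product end of the path and O3-C7 measuring 1.35 Å. To follow the bonds by their order, note that the charges are IAO charges and the bond orders are of Wiberg's kind, in the IAO basis, at B3LYP-D3(BJ)/def2-SVP. C1-C6 has covered 22% of the way to its product bond order at the transition state, and O3-C7 has covered 15% of the way to its product bond order. Along the path O3-C7 lags behind C1-C6. Within the partners, the same structure has N5-O3 with a bond order of 1.42 at the transition state, C1-N5 with a bond order of 2.04 and C6-C7 with a bond order of 2.60. On average the two forming bonds stand at 19% of their change in bond order, and this is an early transition state.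

Which partner gives electrons as the ring takes shape? From here on, energies are given in electronic energy at ωB97M-V/def2-TZVP//B3LYP-D3(BJ)/def2-SVP in the gas phase and a barrier is counted from the complex of the two partners, unless something else is named. For the frontier orbitals, the gap from the HOMO of partner A to the LUMO of partner B at B3LYP-D3(BJ)/def2-SVP, 7.6 eV, is larger than the gap from the HOMO of partner B to the LUMO of partner A at B3LYP-D3(BJ)/def2-SVP, 5.6 eV. At the saddle point, partner B has given up 0.03 e of charge at the transition state, and partner A has taken up 0.03 e of charge at the transition state.

What does it cost to bend each partner into its shape at the saddle point? The electronic distortion energy of partner A at B3LYP-D3(BJ)/def2-SVP in the gas phase, 17.1 kcal/mol, is larger than that of partner B, 5.3 kcal/mol. The 17.1 kcal/mol of electronic energy to distort partner A, the 5.3 kcal/mol of electronic energy to distort partner B and the electronic interaction energy of -11.9 kcal/mol between them add up to the barrier of 10.5 kcal/mol in electronic energy above the separated molecules at B3LYP-D3(BJ)/def2-SVP in the gas phase.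

How high is the step, and where does it end? The climb comes out as a barrier of 18.4 kcal/mol at ωB97M-V/def2-TZVP//B3LYP-D3(BJ)/def2-SVP in the gas phase, in electronic energy, above the complex of the two partners. Beyond the saddle point lies the ring, with a reaction energy of -82.0 kcal/mol at ωB97M-V/def2-TZVP//B3LYP-D3(BJ)/def2-SVP in the gas phase, in electronic energy, between the minima at the two ends of the path.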